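Which bonds have to be made, and which broken, between the labelled atoms of `CC(=O)[CH:9]=[N+:3]=[N-:4].CC(=O)[C:1](C)=[CH2:6]>>CC(=O)[C@@H:9]1[N:3]=[N:4][CH2:6][C@:1]1(C)C(C)=O`?

As drawn, from left to right, this step is a 1,3-dipolar cycloaddition of a diazo compound to an alkene.

C9-C1 and N4-C6 are the two new bonds on the product side. No pair of atoms bonded on the reactant side is parted on the product side: C9-N3 drops to a single bond, and C1-C6 drops to a single bond.

What are the two molecules that meet? The diazo compound `CC(=O)[CH:9]=[N+:3]=[N-:4]` is a chain of C9, N3 and N4. C9 carries one hydrogen and an acetyl group and is doubly bonded to N3, which bears a formal positive charge. N4, at the end of the chain, bears a formal negative charge. The alkene `[CH2:6]=[C:1](C)C(C)=O` has its double bond between C1 and C6. C1 carries a methyl group and an acetyl group, and C6 is a methylene end.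

What molecule stands on the product side? `CC(=O)[C@@H:9]1[N:3]=[N:4][CH2:6][C@:1]1(C)C(C)=O` is a ring of five atoms, running C9, N3, N4, C6, C1, with N3-N4 as its one double bond and with no formal charges. The two acetyl groups stand on ring neighbours, C9 and C1, each drawn with a defined configuration.

Electronic energies in the gas phase are used throughout; the geometries come from B3LYP-D3(BJ)/def2-SVP and stay the same at both levels; by reaction energy is meant the difference between the separate, relaxed molecules of the two sides.

The reaction energy of this step is -22.4 kcal/mol at B3LYP-D3(BJ)/def2-SVP, -16.3 kcal/mol at B3LYP-D3(BJ)/def2-TZVP: the reaction energy shifts by +6.1 kcal/mol.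

Among the 719 steps counted for this class, shifts run from +3.8 kcal/mol to +6.3 kcal/mol in eight cases of ten, with a median of +4.7 kcal/mol; this step, one of those counted, lies inside that span.

For a further step of this class, add 4.7 kcal/mol to its reaction energy at B3LYP-D3(BJ)/def2-SVP to estimate the one at B3LYP-D3(BJ)/def2-TZVP, give or take 1.6 kcal/mol (how far that span reaches from its median); the margin is on the shift between the two levels alone, not on how accurate either level is.

Worked on this step, -22.4 kcal/mol plus 4.7 kcal/mol makes -17.7 kcal/mol, where B3LYP-D3(BJ)/def2-TZVP gives -16.3 kcal/mol, a gap of 1.4 kcal/mol, inside the margin. For steps of this kind the more reliable ωB97M-V/def2-TZVP puts the reaction energy about 11 kcal/mol lower than B3LYP-D3(BJ)/def2-TZVP does, which would make it about -27 kcal/mol for this step.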